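The diene `[CH2:5]=[CH:8]/[CH:4]=[CH:6]/F` carries a fluorine on C6, one end of its four-carbon chain; the other end, C5, is a plain methylene. In `[CH2:1]=[CH:2]C(=O)OCC#N` the ester group sits on C2, and beyond the ester oxygen comes a methylene that bears a cyano group; C1 is an unsubstituted methylene end.

Which bonds must change? C5-C2 forms and C6-C1 forms, which closes a six-membered carbon ring in `N#CCOC(=O)[C@H:2]1[CH2:5][CH:8]=[CH:4][C@@H:6](F)[CH2:1]1`. In the drawn structures C8-C4 rises to a double bond, while C5-C8, C4-C6 and C1-C2 drop from double to single bonds. The reacting atoms form a ring of six at the transition state, which is endo and has the ester carbonyl group s-cis to the C1-C2 double bond.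

What would one expect from the structures alone? The forecaster reasoned that the ester carbonyl next to the double bond of the acrylate makes it a good acceptor, and that the cyano group adds a further pull through the ester oxygen. It thought that fluorine gives and takes at once, so that the diene should be neither helped nor hindered. The forecaster concluded that the barrier would be that of a mildly activated pair. It expected a strong release of energy, since two pi bonds would be exchanged for two sigma bonds.

How high is the barrier? First the convention: what follows is electronic energy at ωB97M-V/def2-TZVP on geometries from B3LYP-D3(BJ)/def2-SVP in the gas phase wherever nothing else is named, with each barrier counted from the separated molecules. For this saddle point the calculation finds a barrier of 14.6 kcal/mol in electronic energy above the separated molecules at ωB97M-V/def2-TZVP//B3LYP-D3(BJ)/def2-SVP in the gas phase. The blind forecast of 18.5 kcal/mol for the barrier in electronic energy above the separated molecules at ωB97M-V/def2-TZVP//B3LYP-D3(BJ)/def2-SVP in the gas phase was 3.9 kcal/mol too high. On the energy of the whole step, the blind forecast of -39.0 kcal/mol for the reaction energy in electronic energy between the separate, relaxed molecules of the two sides at ωB97M-V/def2-TZVP//B3LYP-D3(BJ)/def2-SVP in the gas phase was 8.9 kcal/mol too high.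

What does the kind of energy do to this number? With vibrations included, going from electronic energy to electronic energy with zero-point energy at B3LYP-D3(BJ)/def2-SVP in the gas phase raises the barrier, counted from the separated molecules, by 1.9 kcal/mol. One kind further, going from electronic energy to enthalpy at B3LYP-D3(BJ)/def2-SVP in the gas phase moves the barrier, counted from the separated molecules, by 0.9 kcal/mol, which counts as about the same.

The free energy of activation is the free energy of the transition state minus that of the chosen starting point, and it is the quantity that enters a rate expression. Here the same saddle point has a barrier of 30.8 kcal/mol in free energy (low modes after Grimme, 1 atm) above the separated molecules at ωB97M-V/def2-TZVP//B3LYP-D3(BJ)/def2-SVP in the gas phase. The other standard state leads to a barrier of 28.9 kcal/mol in free energy (low modes after Grimme, 1 M) above the separated molecules at ωB97M-V/def2-TZVP//B3LYP-D3(BJ)/def2-SVP in the gas phase.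

From where is the count taken? The two partners can first form a complex, and from that zero the climb comes out as a barrier of 17.7 kcal/mol in electronic energy above the complex of the two partners at ωB97M-V/def2-TZVP//B3LYP-D3(BJ)/def2-SVP in the gas phase.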